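`C[C:8]1=[C:6](c2ncco2)[CH2:5][S:4](=O)(=O)[CH2:3]1`

A: Two bonds have to break, C5-S4 and C3-S4, and S4 leaves with its two oxygens as `O=[S:4]=O`. C5-C6 rises to a double bond, C8-C3 rises to a double bond, and C6-C8 drops to a single bond.

B: And where do the two reactions differ?

A: In the group on C6. One member is `C[C:8]1=[C:6](c2ncco2)[CH2:5][S:4](=O)(=O)[CH2:3]1`, with the oxazol-2-yl group, and the other is `C[C:8]1=[C:6](F)[CH2:5][S:4](=O)(=O)[CH2:3]1`, with the fluoro group. The methyl group on C8 is common to both. The open chains that remain are `C=C(C)C(=C)c1ncco1` and `C=C(C)C(=C)F`.

B: Then the group stands directly on an atom whose bonds change: C6 carries both C5-C6 and C6-C8.

A: Yes. C5, the neighbour of C6, holds S4. C3 is joined to C8 and S4 and has no bond to C6.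

B: Open questions, then. What does the swap do to the barrier? Do C5-S4 and C3-S4 respond alike at the transition state? Where does the step end?

A: Start with the energy. The level is ωB97M-V/def2-TZVP//B3LYP-D3(BJ)/def2-SVP in the gas phase and the energies are given in electronic energy, unless something else is named; a barrier is counted from the reactant at its lowest located minimum. From the fluoro member to the oxazol-2-yl member the barrier in electronic energy above the reactant at its lowest located minimum at ωB97M-V/def2-TZVP//B3LYP-D3(BJ)/def2-SVP in the gas phase goes up by 3.0 kcal/mol, from 33.9 kcal/mol to 36.9 kcal/mol.

B: Now the transition states, one bond at a time. Begin with C5-S4, on the carbon next to C6.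

A: Bond orders are Wiberg bond orders in the IAO basis, at B3LYP-D3(BJ)/def2-SVP. In the calculation, C5-S4 has covered 44% of the way to its product bond order at the transition state of the oxazol-2-yl member, and C5-S4 has covered 49% of the way to its product bond order at the transition state of the fluoro member.

B: Then C3-S4, the bond at the other end of S4.

A: Here the optimised structures give a contrast: the share of its change in bond order that C3-S4 has made at the transition state of the oxazol-2-yl member, 67%, is larger than that at the transition state of the fluoro member, 56%. Within the oxazol-2-yl member, C3-S4 is further along than C5-S4 at the transition state of the oxazol-2-yl member.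

B: What about the two sulfur bonds as a pair? How evenly do they change?

A: The mean share of their change in bond order that the two breaking bonds have made at the transition state of the fluoro member, 52%, and that at the transition state of the oxazol-2-yl member, 55%, are about the same. On evenness, the synchronicity at the transition state of the fluoro member, 0.93, is larger than that at the transition state of the oxazol-2-yl member, 0.79. As for the place of the saddle point on the path, the transition state is central in both members.

B: And where does the step end, with the two molecules apart?

A: On the product side, the reaction energy in electronic energy between the separate, relaxed molecules of the two sides at ωB97M-V/def2-TZVP//B3LYP-D3(BJ)/def2-SVP in the gas phase for the oxazol-2-yl member, 20.8 kcal/mol, is higher than that for the fluoro member, 15.1 kcal/mol.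

B: Is there a second pair of barriers to set beside the first?

A: There is: the barrier in electronic energy above the reactant at its lowest located minimum at B3LYP-D3(BJ)/def2-SVP in the gas phase for the fluoro member, 20.0 kcal/mol, is lower than that for the oxazol-2-yl member, 22.1 kcal/mol.

B: Does the barrier go along with the share of C3-S4 at the transition state in this pair?

A: In this pair the lower barrier in electronic energy above the reactant at its lowest located minimum at ωB97M-V/def2-TZVP//B3LYP-D3(BJ)/def2-SVP in the gas phase goes with the smaller share of its change in bond order that C3-S4 has made at the transition state.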